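Question: in the step `COC(=O)[C:5]([C:3](C[Si](C)(C)C)=[CH2:7])=[N+:6]=[N-:2]>>COC(=O)[C:5]1=[C:3](C[Si](C)(C)C)[CH2:7][N:2]=[N:6]1`, which bonds change between which atoms, and what barrier does the step have?

As drawn, from left to right, this step is a 1,5-electrocyclisation of a vinyldiazo compound to a 3H-pyrazole.

C5 carries the methyl ester group and the diazo unit, in which N6 is bonded to C5 and N2 is the outer nitrogen. C5 is also bonded to C3, which carries a trimethylsilylmethyl group and is doubly bonded to C7. C7 is a methylene end with two hydrogens. In the reactant, N6 bears the formal positive charge and N2 the formal negative charge. The open chain C7, C3, C5, N6, N2 has C7 and N2 as its two ends. The one new bond is C7-N2, which forms between these ends. C3-C5 rises to a double bond, and C7-C3 drops to a single bond. The product has a five-membered ring made of C5, C3, C7, N2 and N6, and it carries no formal charges. In this ring, C7 is a methylene between C3 and N2, and N6 is singly bonded to C5.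

Each barrier stands above the reactant at its lowest located minimum; the barriers told here are electronic energies, all at B3LYP-D3(BJ)/def2-SVP; every structure stays as optimised in the gas phase; a solvent model changes the energy alone. This step has a barrier of 22.3 kcal/mol in a conductor-like polarizable continuum model of acetonitrile and one of 21.9 kcal/mol in the SMD (solvation model based on density) continuum model of acetonitrile: a change of -0.4 kcal/mol. Among the steps counted for the class, 97 in all, this change of model moves the barrier by -0.6 kcal/mol in the median; -0.7 kcal/mol to -0.3 kcal/mol covers eight of ten steps; this step belongs to those counted and lies within that span. Turning to a further step of this class, the class's rule gives that step's barrier in the SMD model of acetonitrile as the one in the conductor-like model of acetonitrile less 0.6 kcal/mol; the margin on that is 0.3 kcal/mol (so far does the span reach from its median); that margin is on the change of model alone. Carried out on this step, the rule gives 22.3 kcal/mol less 0.6 kcal/mol, that is 21.7 kcal/mol; the barrier computed in the SMD model of acetonitrile is 21.9 kcal/mol, a distance of 0.2 kcal/mol, inside the margin; without the 0.6 kcal/mol of the rule the gap is 0.4 kcal/mol.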